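Which bonds change in this step, and how is its reaction energy corrected from one kind of energy to the other?

Let us take it from the drawing, `C[C:6](C)=[S+:3][O-:8].CC/[CH:7]=[CH:5]/C=O>>CC[C@@H:7]1[O:8][S:3][C:6](C)(C)[C@H:5]1C=O`, and read off what sits at the reacting atoms: C6 carries two methyl groups, C5 carries the formyl group and one hydrogen, and C7 carries an ethyl group and one hydrogen.

As drawn, from left to right, this step is a 1,3-dipolar cycloaddition of a sulfine (a thiocarbonyl oxide) to an alkene.

On the left stand two separate molecules. In the sulfine, C6 is doubly bonded to S3, S3 bears a formal plus charge and O8 a formal minus charge. The other molecule is an aldehyde whose alkene double bond joins C5 to C7. On the right stands one molecule, a five-membered ring that runs C5, C6, S3, O8, C7, with no formal charges on S3 or O8.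

Two bonds form. C6-C5 joins the carbon of the sulfine to the carbon bearing the formyl group, and O8-C7 joins the oxygen of the sulfine to the carbon bearing the ethyl group. C6-S3 drops to a single bond. C5-C7 drops to a single bond as well. C5 and C7 are stereocentres on the right, each drawn with a defined configuration.

The level is B3LYP-D3(BJ)/def2-SVP in the gas phase, for geometries and harmonic frequencies too; throughout this class two molecules become one; both reaction energies are taken between the separate, relaxed molecules of the two sides, the reactant side's energy being taken off the product side's; free energies are for ideal gases at 298.15 K, each species at 1 atm.

In electronic energy the reaction energy is -33.9 kcal/mol, in free energy -15.6 kcal/mol: this step's correction comes to +18.3 kcal/mol.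

The entropy term alone comes to +15.2 kcal/mol: the product is one molecule where two moved and turned freely, and that motion is now vibration; the rest of the correction, +3.1 kcal/mol, is zero-point energy and thermal enthalpy.

Whatever the class, over 22,021 computed steps in which two molecules become one, the largest with 28 non-hydrogen atoms, the corrections have their median at +18.1 kcal/mol; +16.1 kcal/mol to +19.7 kcal/mol holds four in five; without a class to go by, the estimate is the electronic reaction energy plus 18.1 kcal/mol, give or take 2.0 kcal/mol. The margin is too narrow for some kinds of joining, though, whose correction is only about 15 kcal/mol.

In this one class 512 steps are counted: median correction +18.6 kcal/mol, four fifths of them between +17.7 kcal/mol and +19.7 kcal/mol; this step lies inside that range.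

The reaction energy in free energy of a further step of this class is estimated by its electronic reaction energy plus 18.6 kcal/mol, the margin being 1.1 kcal/mol, as far as that range reaches from the median; what the margin covers is the correction's spread, not the error of a reaction energy.

On this step the coarser rule gives -15.8 kcal/mol against -15.6 kcal/mol computed: 0.2 kcal/mol apart, inside the coarser rule's margin of 2.0 kcal/mol.

By the class's median, -33.9 kcal/mol plus 18.6 kcal/mol, the estimate for this step is -15.3 kcal/mol: a gap of 0.3 kcal/mol to the computed -15.6 kcal/mol, inside the class's margin of 1.1 kcal/mol; of the two the rule by the count of molecules lands nearer. The def2-SVP basis is too small for the bonds of oxidised sulfur. This step's electronic reaction energy is better taken from ωB97M-V/def2-TZVP, which on the same geometries gives -27.8 kcal/mol.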